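What does this step cost you: `c1cccc(c1)[CH2:4][C:1]([O:9][C:6](C)=[O:5])(c1ccccc1)c1ccccc1>>[OH:5][C:6](C)=[O:9].[CH:4](=[C:1](c1ccccc1)c1ccccc1)c1ccccc1`? As drawn, the step is a loss of acetic acid from an acetate. Read the drawing before you touch any number. What sits on the reacting atoms? C1 carries O9 and two phenyl rings. C4, its neighbour, carries one phenyl ring and H4. C6 carries a methyl group, O5 and O9. Which bonds must change? O9-C1 breaks, C4-H4 breaks, and O5-H4 forms. That makes one bond that forms and two that break, in the same step. The drawing asks for more: C1-C4 becomes double, C6-O5 turns into a single bond, and C6-O9 turns into a double bond.

So what do you ask of the saddle point? How stretched is the bond to O9? Does H4 sit closer to C4 or to O5? Take the two bonds that must break, and the calculation returns O9-C1 of length 1.45 Å at the start of the path and C4-H4 at 1.09 Å at the reactant end of the path. The optimised transition state has O5-H4 measuring 1.46 Å and O9-C1 at 2.23 Å and C4-H4 at 1.23 Å. For comparison, the product has O5-H4 at 0.97 Å at the end of the path.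

Lengths leave one question open: how much bonding does each of these atom pairs keep at the transition state? One note before you read the answer: the bond orders are Wiberg values, computed with GFN2-xTB. The three bonds around H4 and O9 carry O9-C1 with a bond order of 0.19 at the saddle point, C4-H4 with a bond order of 0.56 and O5-H4 with a bond order of 0.24. The three bonds of the drawn double-bond shifts show C1-C4 with a bond order of 1.24, C6-O5 with a bond order of 1.43 and C6-O9 with a bond order of 1.50.

Now back to the price asked for at the start. For the energies, counting starts at the minimum on the reactant side, in gas-phase free energy (low modes treated after Grimme, 298 K, 1 atm). OrbMol v2 (a neural network potential) gave coordinates and energies. The potential was built to copy ωB97M-V with def2-TZVPD. A small network taught on similar steps at the potential's target DFT level corrected each electronic energy. The step has a barrier that comes to 39.3 kcal/mol. And where does it finish? The calculation puts the step at a 1.6 kcal/mol reaction energy, between the two end minima, with the products together as one complex. The path started from a single initial conformer. The thermal terms stem from the potential without the correction.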